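What changes from member to member in this series of azide and alkyne cycloadditions, and which quantities can we set beside the barrier?

Start with the one position that varies: the group on the methylene carbon attached to the alkyne. Five groups are tried there: ethoxycarbonyl, 3-furyl, methoxycarbonyloxy, 2-pyridyl and 3-pyridyl. The other partner stays the same throughout, the aryl azide `[N-]=[N+]=Nc1ccc(F)cc1`, with fluorine para to the azide on the benzene ring. Here is the ethoxycarbonyl member as drawn, and the labels on its reacting atoms serve for all five: `Fc1ccc([N:6]=[N+:5]=[N-:8])cc1.CCOC(=O)C[C:1]#[CH:2]>>CCOC(=O)C[c:1]1[n:6](-c2ccc(F)cc2)[n:5][n:8][cH:2]1`.

Read it atom by atom. C1 is the inner alkyne carbon, bonded to the methylene, and C2 is the terminal alkyne carbon, which carries a hydrogen. N6 is the azide nitrogen bonded to the aryl ring, N8 is the terminal nitrogen, and N5 stands between them. Two bonds form, N6-C1 and N8-C2, and they close one ring. Each product holds a five-membered ring of three nitrogens and two carbons, as in `Fc1ccc(-[n:6]2[n:5][n:8][cH:2][c:1]2Cc2ccccn2)cc1`. The methylene stands between the varied group and C1. No reacting atom carries that group directly.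

As drawn, the five fall into two groups. Two members carry a carbonyl. In the ethoxycarbonyl member `C#CCC(=O)OCC` the carbonyl carbon is bonded to the methylene, and in the methoxycarbonyloxy member `C#CCOC(=O)OC` an oxygen stands between the methylene and the carbonyl carbon. Three members carry a ring bonded through carbon: the 3-furyl member `C#CCc1ccoc1` has a five-membered ring with one oxygen, while the 2-pyridyl member `C#CCc1ccccn1` and the 3-pyridyl member `C#CCc1cccnc1` have a six-membered ring with one nitrogen. In the 2-pyridyl member the ring nitrogen is bonded to the carbon that carries the methylene; in the 3-pyridyl member one ring carbon separates them.

How high is the climb in each? Here the level is ωB97M-V/def2-TZVP//B3LYP-D3(BJ)/def2-SVP in the gas phase, energies are told in electronic energy and a barrier is measured from the separated molecules, save where something else is named. Set a carbonyl member beside a ring member: the barrier in electronic energy above the separated molecules at ωB97M-V/def2-TZVP//B3LYP-D3(BJ)/def2-SVP in the gas phase for the ethoxycarbonyl member, 16.9 kcal/mol, is lower than that for the 3-furyl member, 18.2 kcal/mol. Now pair the other carbonyl member with another ring member: the barrier in electronic energy above the separated molecules at ωB97M-V/def2-TZVP//B3LYP-D3(BJ)/def2-SVP in the gas phase for the methoxycarbonyloxy member, 16.5 kcal/mol, and that for the 2-pyridyl member, 16.9 kcal/mol, are about the same. One member remains, with a barrier of 17.5 kcal/mol in electronic energy above the separated molecules at ωB97M-V/def2-TZVP//B3LYP-D3(BJ)/def2-SVP in the gas phase for the 3-pyridyl member. The series spans a range of 1.7 kcal/mol between the lowest and the highest value of the barrier in electronic energy above the separated molecules at ωB97M-V/def2-TZVP//B3LYP-D3(BJ)/def2-SVP in the gas phase in the series.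

Which other quantity can we look at? Take one at a time, and begin with the bond that closes on C1. In rising order of the length of N6-C1 at the transition state: the methoxycarbonyloxy member, 2.23 Å, and the 3-furyl member, 2.24 Å, and the 3-pyridyl member, 2.24 Å, and the ethoxycarbonyl member, 2.26 Å, about the same; the 2-pyridyl member, 2.30 Å.

What about the bond at the terminal carbon? The optimised structures have N8-C2 measuring 2.06 Å at the transition state of the 2-pyridyl member and N8-C2 measuring 2.09 Å at the transition state of the ethoxycarbonyl member. The other three members have N8-C2 measuring 2.11 Å at the transition state of the methoxycarbonyloxy member, N8-C2 measuring 2.11 Å at the transition state of the 3-furyl member and N8-C2 measuring 2.11 Å at the transition state of the 3-pyridyl member.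

Lengths place the atoms; the next questions concern the bonding. The bond orders are of Wiberg's kind, in the IAO basis, at B3LYP-D3(BJ)/def2-SVP. How far have the forming bonds come at the saddle point? The transition state is early in all five members, and the two forming bonds have made 23% of their change in bond order on average at the transition state of the ethoxycarbonyl member. The two forming bonds have made 22% of their change in bond order on average at the transition state of the methoxycarbonyloxy member.

How evenly do the two bonds change? The calculation assigns a synchronicity of 0.85 at the transition state of the 2-pyridyl member and a synchronicity of 0.88 at the transition state of the ethoxycarbonyl member. Next come a synchronicity of 0.89 at the transition state of the 3-furyl member, a synchronicity of 0.90 at the transition state of the 3-pyridyl member and a synchronicity of 0.91 at the transition state of the methoxycarbonyloxy member.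

Last, look at the individual members. At the transition state of the methoxycarbonyloxy member, N8-C2 and N6-C1 are about equally far along, and at the transition state of the 3-furyl member, N8-C2 and N6-C1 are about equally far along. At the transition state of the 3-pyridyl member, N8-C2 and N6-C1 are about equally far along.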